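In `C[C:7](=O)[O:6][C:5](C)=[C:1](C)C>>C[C:7](=O)[C:1](C)(C)[C:5](C)=[O:6]`, the bond to make is C7-C1 and the bond to break is C7-O6. A carbon-carbon bond forms, a carbon-oxygen bond breaks, a carbon-oxygen single bond becomes a double bond and a carbon-carbon double bond becomes a single bond: this pattern the step shares with the other members of its class, steps that start from one molecule, all from a public data set, all recomputed alike. The class takes in which changing bonds share an atom and leaves out all else in a structure; in size the members go up to 10 non-hydrogen atoms.

The reactant is an enol acetate, and the step takes this one molecule to an isomer of it, with no partner coming in and no fragment leaving. C7 is the carbonyl carbon of the acetyl group: it carries a methyl group and a doubly bonded oxygen, and a single bond joins it to the ester oxygen O6. O6 links C7 to C5, one end of the alkene. C5 carries one methyl group and is double-bonded to C1, the other end of the alkene, which carries two methyl groups. Neither alkene carbon bears a hydrogen. C5-O6 rises to a double bond and C5-C1 drops to a single bond. At the saddle point, C7, O6, C5 and C1 form a ring of four atoms. The product is a diketone. Its new C7-C1 bond makes C1 a quaternary carbon, bearing two methyl groups and the two carbonyl carbons C7 and C5, and O6 is now the ketone oxygen on C5.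

The geometries come from B3LYP-D3(BJ)/def2-SVP; the barriers, electronic energies in the gas phase, count from the minimum at the reactant end of the path. At B3LYP-D3(BJ)/def2-SVP this step's barrier is 43.8 kcal/mol, at ωB97M-V/def2-TZVP 45.6 kcal/mol: a move by +1.8 kcal/mol. The class's own record, 82 steps computed alike: a median move of +1.4 kcal/mol, eight of ten from -0.2 kcal/mol to +2.8 kcal/mol: this step lies inside that span. Here the allowance outweighs the class's median move, +1.4 kcal/mol; take the barrier at B3LYP-D3(BJ)/def2-SVP of a next step computed alike and add the median of its class; the barrier at ωB97M-V/def2-TZVP should lie within 1.6 kcal/mol of that: in the class itself that held for eight of ten or more of the steps. 1.8 kcal/mol is this step's miss with nothing added, 0.4 kcal/mol its miss with the median added (43.8 kcal/mol gives 45.2 kcal/mol, against 45.6 kcal/mol at ωB97M-V/def2-TZVP); the second is within the allowance. This step belongs to the 82 steps counted.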